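`C=C(c1ccc(C(F)(F)F)cc1)/[CH:1]=[CH:6]\[CH:8]=[CH:2]/[CH3:7]>>C=C(c1ccc(C(F)(F)F)cc1)[CH2:1]/[CH:6]=[CH:8]\[CH:2]=[CH2:7]`

`C=C(C)/[CH:1]=[CH:6]\[CH:8]=[CH:2]/[CH3:7]>>C=C(C)[CH2:1]/[CH:6]=[CH:8]\[CH:2]=[CH2:7]`

Taken from left to right as drawn, the one reaction is a [1,5]-sigmatropic hydrogen shift and so is the other.

One swap separates the two structures: the 4-(trifluoromethyl)phenyl member has a 4-(trifluoromethyl)phenyl ring where the methyl member has a methyl group. For both members, the left-hand side is an open-chain triene. An unlabelled carbon carries the changed group and a terminal methylene, and it is bonded to C1. From C1 the chain runs through C6, C8 and C2 to C7, a terminal methyl carbon, and H7 sits on C7. The right-hand side is an isomer of that triene, with the former H7 on C1. C1 is now a saturated carbon between the unlabelled carbon and C6, and the chain ends in a methylene at C7.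

Bond changes, same for both members: the right-hand side has the new H7-C1 bond, and the H7-C7 bond is lost. C7-C2 rises to a double bond, and so does C8-C6. C2-C8 drops to a single bond, and so does C6-C1.

Where the group sits, on both sides of both reactions: it is on no atom whose bonds change. Its attachment carbon is the unlabelled one, directly next to C1, and C1 is the atom that receives H7.

Both reaction energies are defined alike: the difference between the reactant and the product, each at its lowest located minimum, with the left-hand side subtracted; neither kind of energy has structures of its own: structures and harmonic frequencies are those of B3LYP-D3(BJ)/def2-SVP; what is compared throughout is the reaction energy at B3LYP-D3(BJ)/def2-SVP in the gas phase; lower means further towards the negative; at 1.0 kcal/mol or less apart, two reaction energies are too close to call; free energy is meant at 298.15 K, with each molecule as an ideal gas at 1 atm.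

The 4-(trifluoromethyl)phenyl member's reaction energy in electronic energy amounts to 4.6 kcal/mol, the methyl member's to 4.4 kcal/mol, 0.2 kcal/mol from each other: no lower member is named.

The reaction energies in free energy are 4.9 kcal/mol (the 4-(trifluoromethyl)phenyl member) and 3.8 kcal/mol (the methyl member): the methyl member is lower in reaction energy by 1.1 kcal/mol.

The methyl member's reaction energy less the 4-(trifluoromethyl)phenyl member's equals the energy of an exchange on paper, in which the methyl member's reaction runs forwards and the 4-(trifluoromethyl)phenyl member's backwards.

The 4-(trifluoromethyl)phenyl member's reaction energy shifts by +0.3 kcal/mol between electronic energy and free energy; the methyl member's shifts by -0.6 kcal/mol; with its sign, the difference is -0.2 kcal/mol before and -1.1 kcal/mol after the change, 0.9 kcal/mol apart.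

Within the class (146 counted pairs from 105 reactions), a reaction energy shifts by 0.4 kcal/mol in the median, a difference by 0.4 kcal/mol (sizes only); eight in ten differences change by 0.8 kcal/mol at most; of 81 pairs with a lower member in electronic energy, that member is still the lower in free energy in 66, the other one in none, and the call is too close in 15; this pair was itself counted.

If the pair is a new one of this class, no correction is applied: the difference in electronic energy is taken over in free energy, and eight times out of ten that misses by 0.8 kcal/mol or less; of the 81 ranked pairs the ranking survives in 66; single reaction energies are shifted no more than differences in this class: 0.4 kcal/mol against 0.4 kcal/mol in the median; the accuracy of the harmonic treatment is not what these counts test.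

Carried over unchanged, this pair's difference would be off by 0.9 kcal/mol, outside the 0.8 kcal/mol allowed; no ranking can be given in electronic energy; in free energy the methyl member is the lower.

How often such an estimate holds was counted on some computed cases of the class; for further cases it may hold less often.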